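What does it cost to walk a boron off its methylene carbon and onto an aldehyde oxygen while the far alkyne carbon takes the carbonyl carbon?

The reaction as drawn is `CC[C:5]#[C:4][CH2:9][B:6](OC)OC.FC(F)(F)[CH:3]=[O:2]>>CC[C:5](=[C:4]=[CH2:9])[C@@H:3](C(F)(F)F)[O:2][B:6](OC)OC`.

As drawn, from left to right, this step is a propargylboration of an aldehyde, in which the far end of the triple bond takes the carbonyl carbon over a ring of six.

Partner A is `CC[C:5]#[C:4][CH2:9][B:6](OC)OC`, which bears C4, C5, B6 and C9, and partner B is `[O:2]=[CH:3]C(F)(F)F`, which bears O2 and C3.

Read the drawing atom by atom. C9 is a methylene carbon holding B6, and B6 also carries two methoxy groups. C9 is joined to C4, C4 is joined to C5 by the triple bond, and C5 carries an ethyl group. C3 is the carbonyl carbon, double-bonded to O2, with one hydrogen and a trifluoromethyl group on it. Two bonds form, C5-C3 and B6-O2, and one breaks, C9-B6. The drawing also has O2-C3 drop to a single bond and C4-C9 rise to a double bond, which leaves C5, C4 and C9 in a row joined by two double bonds.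

With this many bonds in play, do they change in one go or in stages? Which has come furthest at the saddle point, and does that point sit nearer the starting materials or the product?

Along the path the bonds change in one stage. The saddle point has lengths of 2.29 Å for C5-C3 and 1.75 Å for B6-O2 and 1.70 Å for C9-B6 at the transition state. For comparison, the bond that breaks starts with a C9-B6 distance of 1.60 Å at the reactant end of the path. The two new bonds end with a C5-C3 distance of 1.53 Å at the product end of the path and a B6-O2 distance of 1.38 Å.

Distances only go so far, and bonding numbers are the next thing to check. Bond orders are Wiberg bond orders in the IAO basis and charges are IAO charges, at B3LYP-D3(BJ)/def2-SVP. In the calculation, C5-C3 has covered 23% of the way to its product bond order at the transition state. On the boron, B6-O2 has covered 44% of the way to its product bond order, while C9-B6 has covered 20% of the way to its product bond order. Comparing the two bonds at boron, at the transition state, B6-O2 is further along than C9-B6. Across the whole set, on average the three forming and breaking bonds stand at 29% of their change in bond order at the transition state, and the transition state is early.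

Which atoms are moving as the molecules cross the saddle? The motion there has a single imaginary frequency of 315i cm-1, and B6-O2 makes up 66% of the stretching of the three forming and breaking bonds in the imaginary mode.

Which partner gives electrons, and how many? Partner A has given up 0.03 e of charge at the transition state, and partner B has taken up 0.03 e of charge at the transition state.

Now the energies. Unless the sentence names something else, read every energy as electronic energy at ωB97M-V/def2-TZVP on geometries from B3LYP-D3(BJ)/def2-SVP in the gas phase and every barrier as measured from the separated molecules.

What does it cost to bend each partner into shape? The electronic distortion energy of partner B at B3LYP-D3(BJ)/def2-SVP in the gas phase, 9.3 kcal/mol, is smaller than that of partner A, 23.9 kcal/mol. The contact between them comes to an electronic interaction energy of -31.6 kcal/mol between the two distorted partners at the transition state at B3LYP-D3(BJ)/def2-SVP in the gas phase.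

How high is the climb, then? The calculation gives an 8.9 kcal/mol barrier in electronic energy above the separated molecules at ωB97M-V/def2-TZVP//B3LYP-D3(BJ)/def2-SVP in the gas phase.

And where does the step end? It finishes with a reaction energy of -50.9 kcal/mol in electronic energy between the separate, relaxed molecules of the two sides at ωB97M-V/def2-TZVP//B3LYP-D3(BJ)/def2-SVP in the gas phase.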